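`Br[C:5]#[N+:2][O-:3].COC(=O)[C:7](F)=[CH2:6]`

Bonds, then everything else. C5-C7 forms. O3-C6 forms. That joins `Br[C:5]#[N+:2][O-:3]` to `COC(=O)[C:7](F)=[CH2:6]`. I check the ends. C5 carries the bromine and is tied to N2, and N2 carries O3 with its formal negative charge. C7 carries the fluorine and the ester group, and C6 is the methylene end of the alkene. The carbon end of the one molecule goes to the substituted carbon of the other, and the oxygen goes to the methylene end. What happens inside the two molecules? C5-N2 is drawn triple at the start and double in `COC(=O)[C@@:7]1(F)[C:5](Br)=[N:2][O:3][CH2:6]1`. C7-C6 drops to a single bond. The product ring holds C7, C5, N2, O3 and C6. At the saddle point the reacting atoms form a ring of five atoms, with the ester carbonyl s-cis to the reacting C7-C6 double bond.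

Now the energy question. How high is the barrier? And is that one number, or does it depend on how the same geometries are evaluated? I need a convention before I quote anything. Here it is: barriers are counted from the separated molecules; unless something else is named they are given in electronic energy, in the gas phase, at ωB97M-V/def2-TZVP//B3LYP-D3(BJ)/def2-SVP.

On that footing the calculation gives a barrier of 11.8 kcal/mol in electronic energy above the separated molecules at ωB97M-V/def2-TZVP//B3LYP-D3(BJ)/def2-SVP in the gas phase. That is my reference value. Next I keep the structures fixed and change only the level. Side by side, the barrier in electronic energy above the separated molecules in the gas phase, always with the saddle point and the minima on both sides as optimised at B3LYP-D3(BJ)/def2-SVP, comes to 7.2 kcal/mol at B3LYP-D3(BJ)/def2-SVP, 9.2 kcal/mol at B3LYP-D3(BJ)/def2-TZVP, 8.1 kcal/mol at PBE0-D3(BJ)/def2-SVP and 11.8 kcal/mol at ωB97M-V/def2-TZVP.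

Four values for one saddle point. I take the shifts against the geometry's own level one at a time. The change of basis comes up: set against B3LYP-D3(BJ)/def2-SVP, B3LYP-D3(BJ)/def2-TZVP//B3LYP-D3(BJ)/def2-SVP raises the barrier, counted from the separated molecules, by 2.0 kcal/mol, both in electronic energy in the gas phase. Then the change of functional with the basis kept: set against B3LYP-D3(BJ)/def2-SVP, PBE0-D3(BJ)/def2-SVP//B3LYP-D3(BJ)/def2-SVP moves the barrier, counted from the separated molecules, by 0.8 kcal/mol, which counts as about the same, both in electronic energy in the gas phase.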